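Four bonds have to be made or broken in `O=C(C(F)(F)F)[C:13]1=[CH:7][CH:10]=[CH:8][CH2:3][CH2:4]1.N#C/[CH:12]=[CH:1]\C#N>>O=C(C(F)(F)F)[c:13]1[cH:7][cH:10][cH:8][cH:3][cH:4]1.N#C[CH2:12][CH2:1]C#N`: H3-C3 and C4-H4 break, while H3-C12 and H4-C1 form. The step drawn here, read from left to right, is a transfer of two hydrogens from a dihydroarene to an alkene, drawn as one step.

The left-hand molecule is a six-membered ring with drawn double bonds C13-C7 and C10-C8. C13 bears a carbonyl group that carries a trifluoromethyl group. H3 is bonded to C3 and H4 to C4, and these two ring carbons are neighbours. The partner has a cyano group on each of C12 and C1, which are joined by a drawn double bond. H3 moves to C12 and H4 moves to C1, so both alkene carbons gain a hydrogen. C12-C1 drops to a single bond. In the ring, C3-C4 and C7-C10 gain double-bond character, and a benzene ring results, still bearing the same carbonyl group.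

Two questions are open. How high is the barrier for this transfer, and how far does that number differ from one level of theory to another? The saddle point and the minima on both sides were optimised at B3LYP-D3(BJ)/def2-SVP in the gas phase, and each of the other levels below is a single point on those geometries. Throughout, barriers are counted from the separated molecules; unless something else is named they are given in electronic energy, in the gas phase, at B3LYP-D3(BJ)/def2-SVP.

For the optimised saddle point, the calculation gives a barrier of 19.1 kcal/mol in electronic energy above the separated molecules at B3LYP-D3(BJ)/def2-SVP in the gas phase. The step as drawn has a reaction energy in electronic energy between the separate, relaxed molecules of the two sides at B3LYP-D3(BJ)/def2-SVP in the gas phase that comes to -35.4 kcal/mol.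

Three of the single points share one basis set and come next, and the fourth has a basis set of its own. The first of the three yields a barrier of 20.0 kcal/mol in electronic energy above the separated molecules at PBE0-D3(BJ)/def2-TZVP//B3LYP-D3(BJ)/def2-SVP in the gas phase. For the two sides of the step, it yields a reaction energy in electronic energy between the separate, relaxed molecules of the two sides at PBE0-D3(BJ)/def2-TZVP//B3LYP-D3(BJ)/def2-SVP in the gas phase that comes to -36.2 kcal/mol. Set against B3LYP-D3(BJ)/def2-SVP, PBE0-D3(BJ)/def2-TZVP//B3LYP-D3(BJ)/def2-SVP moves the barrier, counted from the separated molecules, by 0.9 kcal/mol, which counts as about the same, both in electronic energy in the gas phase.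

What does a second treatment of the same structures give? The next single point brings a barrier of 28.8 kcal/mol in electronic energy above the separated molecules at M06-2X/def2-TZVP//B3LYP-D3(BJ)/def2-SVP in the gas phase. Its counterpart for the whole step is a reaction energy in electronic energy between the separate, relaxed molecules of the two sides at M06-2X/def2-TZVP//B3LYP-D3(BJ)/def2-SVP in the gas phase that comes to -37.4 kcal/mol. Set against B3LYP-D3(BJ)/def2-SVP, M06-2X/def2-TZVP//B3LYP-D3(BJ)/def2-SVP raises the barrier, counted from the separated molecules, by 9.7 kcal/mol, both in electronic energy in the gas phase.

The third single point on this basis set comes to a barrier of 29.9 kcal/mol in electronic energy above the separated molecules at ωB97M-V/def2-TZVP//B3LYP-D3(BJ)/def2-SVP in the gas phase. Between the two sides, the computed result is a reaction energy in electronic energy between the separate, relaxed molecules of the two sides at ωB97M-V/def2-TZVP//B3LYP-D3(BJ)/def2-SVP in the gas phase that comes to -37.2 kcal/mol. Set against B3LYP-D3(BJ)/def2-SVP, ωB97M-V/def2-TZVP//B3LYP-D3(BJ)/def2-SVP raises the barrier, counted from the separated molecules, by 10.8 kcal/mol, both in electronic energy in the gas phase.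

What remains is the level with the other basis set. There the saddle point stands at a barrier of 26.9 kcal/mol in electronic energy above the separated molecules at ωB97X-D/6-311+G(d,p)//B3LYP-D3(BJ)/def2-SVP in the gas phase. The drawn step then carries a reaction energy in electronic energy between the separate, relaxed molecules of the two sides at ωB97X-D/6-311+G(d,p)//B3LYP-D3(BJ)/def2-SVP in the gas phase that comes to -36.8 kcal/mol. Set against B3LYP-D3(BJ)/def2-SVP, ωB97X-D/6-311+G(d,p)//B3LYP-D3(BJ)/def2-SVP raises the barrier, counted from the separated molecules, by 7.8 kcal/mol, both in electronic energy in the gas phase.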